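Exam question: how far along its path does the saddle point of this step lie, and how does that place compare with the other steps of its class?

At the reactant end of the path no bond has yet started to change, and the two molecules stand as on the left of this scheme: `C/[N+:5]([O-:2])=[CH:9]/C1CC1.COC(=O)[C:6]#[C:1]C(F)(F)F>>COC(=O)[C:6]1=[C:1](C(F)(F)F)[C@@H:9](C2CC2)[N:5](C)[O:2]1`.

As drawn, from left to right, this step is a 1,3-dipolar cycloaddition of a nitrone to an alkyne.

The nitrone is the molecule written on the left. Its three reacting atoms are O2, N5 and C9. O2 carries the formal negative charge, N5 carries the formal positive charge, and C9 is joined to N5 by a double bond. N5 bears a methyl group. C9 bears one hydrogen and a cyclopropyl group. A cyclopropyl group is a ring of three carbon atoms, attached here through one of them.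

The alkyne is the second molecule. Its two reacting atoms are C6 and C1, joined by a triple bond, and neither of them bears hydrogen. C6 bears a methyl ester group, attached through the carbonyl carbon of the ester. C1 bears a trifluoromethyl group.

Now the right side of the scheme. Two bonds form: C9-C1 and O2-C6. So the carbon end of the nitrone is joined to the alkyne carbon with the trifluoromethyl group, and the oxygen end is joined to the alkyne carbon with the ester group. C9-N5 drops to a single bond. C1-C6 drops to a double bond, and in the product this double bond still carries the ester group on C6 and the trifluoromethyl group on C1. N5-O2 is drawn as a single bond on both sides. The formal charges on N5 and O2 are gone in the product, and N5 keeps its methyl group. No bond breaks as drawn.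

The product ring runs through O2, N5, C9, C1 and C6 and closes back to O2. C9 keeps its hydrogen and its cyclopropyl group, holds four different groups in the product, and is drawn with one definite configuration. At the saddle point the five reacting atoms form a ring.

How far a bond has come means the share that it has made of its change in Wiberg bond order between the path's two ends; energies are electronic, at B3LYP-D3(BJ)/def2-SVP, in the gas phase, counted from the complex of the two partners.

12.2 kcal/mol up to the saddle point, -41.5 kcal/mol from end to end of the path.

The saddle point in numbers: C9-C1 2.16 Å (bond order 0.34) and O2-C6 2.14 Å (bond order 0.29).

There the two forming bonds have come 30% of their way on the mean; in its class, 223 steps computed alike, the median is 31% and eight of ten lie between 28% and 33%: this step lies inside that span.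

These steps split at their median reaction energy, -43.3 kcal/mol: the more downhill half has its saddle points at a median of 29%, the other half at 32%: in this class the bonds have come less far at the saddle points of the more downhill steps; this step is of the less downhill half.

From class to class: of the 87 classes computed alike, the third whose median reaction energies are the most downhill (-107.9 kcal/mol to -31.5 kcal/mol) has its classes' saddle points at a median of 27%, the middle third 39%, the third at the uphill end (-9.5 kcal/mol to +39.7 kcal/mol) 51%; this step's class, at -43.3 kcal/mol, is of the first third; for related steps textbooks know this direction, the more downhill the earlier the saddle point, as the Hammond postulate.

A next step of this step's class has 3 points to allow for around the class's median: eight of ten or more of its steps keep within that; less far the more downhill that next step is.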